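`CC[N+:7]([B-:2](Cl)(Cl)[CH2:6][CH:5]=[CH2:3])=[CH2:9]`

Start with the ring: at the saddle point the reacting atoms B2, C6, C5, C3, C9 and N7 form a ring of six, a chair. Drawn out, the step is `CC[N+:7]([B-:2](Cl)(Cl)[CH2:6][CH:5]=[CH2:3])=[CH2:9]>>CC[N:7]([B:2](Cl)Cl)[CH2:9][CH2:3][CH:5]=[CH2:6]`. The step drawn here, read from left to right, is a transfer of the allyl group from boron to the imine carbon within the adduct of an allylborane with an imine, over a ring of six, giving an aminoborane.

In the reactant, B2 carries a formal minus charge and four substituents: two chlorines, the allyl carbon C6 and N7. N7 carries the formal plus charge and bears an ethyl group, B2 and a double bond to C9, a methylene end. The allyl chain is C6, a methylene on boron, then the methine C5, then the terminal methylene C3, with the double bond between C5 and C3. In the step, C3-C9 forms and C6-B2 breaks. Along the chain, C3-C5 drops to a single bond and C5-C6 rises to a double bond. On the nitrogen side, N7-C9 drops to a single bond. New in the product: an uncharged nitrogen that carries a chain of four carbons through C9, with C6 as the terminal methylene of that chain, and a boron with three substituents, the two chlorines and N7.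

Both barriers count from the reactant at its lowest located minimum, at B3LYP-D3(BJ)/def2-SVP, with geometries and harmonic frequencies of that level, as an ideal gas at 298.15 K and 1 atm; in this class one molecule passes through the saddle point. From electronic to Gibbs free energy a barrier adds three changes: zero-point energy, thermal enthalpy, and entropy times minus the temperature. A correction of +1.5 kcal/mol leads from this step's barrier of 6.6 kcal/mol in electronic energy to 8.1 kcal/mol in free energy. One molecule keeps its translation and nearly all its rotation: the entropy term alone comes to +1.9 kcal/mol. In the 192 steps counted for this class the median correction is +1.6 kcal/mol, four in five from +1.0 kcal/mol to +2.4 kcal/mol; this step's correction lies inside that range. An estimate for a further step of the class: its electronic barrier and 1.6 kcal/mol on top, give or take 0.8 kcal/mol; at least four counted steps in five bear that out. Applied here the rule yields 8.2 kcal/mol, the calculation 8.1 kcal/mol; that leaves 0.1 kcal/mol, which is inside the margin.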